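`Br[C:2](/[CH:4]=[CH:1]/CCCC[CH:9]=[CH2:5])=[CH2:3]`

The reactant carries a bromine on C2, which also holds the terminal methylene C3. C2 is joined to C4, and C4 is double-bonded to C1, giving a conjugated chain of four carbons: C3, C2, C4 and C1. From C1 a tether of four methylene groups runs to C9, which is double-bonded to the methylene end C5. The step as drawn is `Br[C:2](/[CH:4]=[CH:1]/CCCC[CH:9]=[CH2:5])=[CH2:3]>>Br[C:2]1=[CH:4][C@H:1]2CCCC[C@@H:9]2[CH2:5][CH2:3]1`. The step drawn here, read from left to right, is an intramolecular Diels-Alder reaction. C1-C9 and C3-C5 are the new bonds. C4-C2 rises to a double bond, while C1-C4, C2-C3 and C9-C5 each drop to a single bond. The product has two six-membered rings, and the ring fusion at the transition state is trans.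

The forecaster judged the terminal alkene a plain partner, and it expected no strong activation. The forecaster thought the bromine would be roughly neutral for reactivity. The tether was expected to reach across without great cost, but it would have to fold relative to the extended reactant. The barrier should include that folding penalty. For the overall change, the forecaster argued that trading two pi bonds for two sigma bonds would make the step downhill. Restriction of the tether in the bicyclic product was expected to temper this slightly.

One convention applies from here on: unless the sentence names something else, read every energy as electronic energy at ωB97M-V/def2-TZVP on geometries from B3LYP-D3(BJ)/def2-SVP in the gas phase and every barrier as measured from the reactant at its lowest located minimum. The calculation arrives at a 25.5 kcal/mol barrier at ωB97M-V/def2-TZVP//B3LYP-D3(BJ)/def2-SVP in the gas phase, in electronic energy, above the reactant at its lowest located minimum. The blind forecast of 27.0 kcal/mol for the barrier in electronic energy above the reactant at its lowest located minimum at ωB97M-V/def2-TZVP//B3LYP-D3(BJ)/def2-SVP in the gas phase proved 1.5 kcal/mol too high, which counts as a hit.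

Now the kind of energy. With zero-point energy included, the saddle point stands at a 26.5 kcal/mol barrier at ωB97M-V/def2-TZVP//B3LYP-D3(BJ)/def2-SVP in the gas phase, in electronic energy with zero-point energy, above the reactant at its lowest located minimum. The enthalpy counterpart is a 25.1 kcal/mol barrier at ωB97M-V/def2-TZVP//B3LYP-D3(BJ)/def2-SVP in the gas phase, in enthalpy, above the reactant at its lowest located minimum. For free energy, the harmonic treatment yields a 30.1 kcal/mol barrier at ωB97M-V/def2-TZVP//B3LYP-D3(BJ)/def2-SVP in the gas phase, in free energy (harmonic, 1 atm), above the reactant at its lowest located minimum. The other standard state gives a 30.1 kcal/mol barrier at ωB97M-V/def2-TZVP//B3LYP-D3(BJ)/def2-SVP in the gas phase, in free energy (harmonic, 1 M), above the reactant at its lowest located minimum.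

Grimme's treatment of low modes places each vibration's entropy between that of a harmonic oscillator and that of a free rotor, closer to the rotor the softer the vibration, and it keeps zero-point energy and enthalpy harmonic. This treatment yields a 28.7 kcal/mol barrier at ωB97M-V/def2-TZVP//B3LYP-D3(BJ)/def2-SVP in the gas phase, in free energy (low modes after Grimme, 1 atm), above the reactant at its lowest located minimum. Its counterpart in the other standard state is a 28.7 kcal/mol barrier at ωB97M-V/def2-TZVP//B3LYP-D3(BJ)/def2-SVP in the gas phase, in free energy (low modes after Grimme, 1 M), above the reactant at its lowest located minimum.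

Next comes the level of theory, on unchanged geometries. With the saddle point and the minima on both sides kept as optimised at B3LYP-D3(BJ)/def2-SVP, the barrier in electronic energy above the reactant at its lowest located minimum in the gas phase comes to 19.7 kcal/mol at B3LYP-D3(BJ)/def2-SVP, 26.0 kcal/mol at B3LYP/6-31G(d), 18.1 kcal/mol at PBE0-D3(BJ)/def2-SVP, 26.2 kcal/mol at ωB97X-D/def2-TZVP and 25.5 kcal/mol at ωB97M-V/def2-TZVP. Set against the geometry's own level, in electronic energy in the gas phase, the change from B3LYP-D3(BJ)/def2-SVP to B3LYP/6-31G(d)//B3LYP-D3(BJ)/def2-SVP raises the barrier, counted from the reactant at its lowest located minimum, by 6.3 kcal/mol. In the second comparison, in electronic energy in the gas phase, the change from B3LYP-D3(BJ)/def2-SVP to ωB97X-D/def2-TZVP//B3LYP-D3(BJ)/def2-SVP raises the barrier, counted from the reactant at its lowest located minimum, by 6.5 kcal/mol. In the third, in electronic energy in the gas phase, the change from B3LYP-D3(BJ)/def2-SVP to PBE0-D3(BJ)/def2-SVP//B3LYP-D3(BJ)/def2-SVP lowers the barrier, counted from the reactant at its lowest located minimum, by 1.6 kcal/mol.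

The path ends at the bicyclic product. The calculation reports a reaction energy of -47.2 kcal/mol at B3LYP-D3(BJ)/def2-SVP in the gas phase, in electronic energy, between the minima at the two ends of the path. It also yields a reaction energy of -48.7 kcal/mol at ωB97M-V/def2-TZVP//B3LYP-D3(BJ)/def2-SVP in the gas phase, in electronic energy, between the minima at the two ends of the path. The step has a reaction energy of -45.5 kcal/mol at ωB97M-V/def2-TZVP//B3LYP-D3(BJ)/def2-SVP in the gas phase, in electronic energy, between the reactant and the product, each at its lowest located minimum. The blind forecast of -39.0 kcal/mol for the reaction energy in electronic energy between the reactant and the product, each at its lowest located minimum at ωB97M-V/def2-TZVP//B3LYP-D3(BJ)/def2-SVP in the gas phase proved 6.5 kcal/mol too high.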